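Notes on one saddle point, and on how many numbers it carries. Start with the drawing: `FC(F)[CH2:6][OH:3].C/[CH:9]=[N:2]/c1ccc(F)cc1>>FC(F)[CH:6]=[O:3].C[CH2:9][NH:2]c1ccc(F)cc1`. On the left, C6 bears the difluoromethyl group, the hydroxyl oxygen O3, the hydrogen H6 and one further hydrogen that stays put. O3 carries H3. In the other molecule, C9 bears a methyl group and one hydrogen and is double-bonded to N2, and N2 carries the para-fluorophenyl ring. Both hydrogens that move start out on the alcohol, one on carbon and one on oxygen. They end up on the two atoms of the carbon-nitrogen double bond: the former H6 on C9, the former H3 on N2. As drawn, from left to right, this step is an uncatalysed transfer of two hydrogens from an alcohol to an imine. H6-C6 and O3-H3 break, while H6-C9 and H3-N2 form. C6-O3 rises to a double bond, and C9-N2 drops to a single bond.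

How high is the saddle point of this transfer? From which zero is that height counted? And how far does the number move when the geometries stay and the level of theory changes?

Before any number, the convention: here the level is ωB97M-V/def2-TZVP//B3LYP-D3(BJ)/def2-SVP in the gas phase, energies are told in electronic energy and a barrier is measured from the separated molecules, save where something else is named. The transfer faces a 30.2 kcal/mol barrier at ωB97M-V/def2-TZVP//B3LYP-D3(BJ)/def2-SVP in the gas phase, in electronic energy, above the separated molecules.

The same saddle point also carries a 37.2 kcal/mol barrier at ωB97M-V/def2-TZVP//B3LYP-D3(BJ)/def2-SVP in the gas phase, in electronic energy, above the complex of the two partners. How far apart do the two zeros lie? Counted from the complex of the two partners the barrier in electronic energy at B3LYP-D3(BJ)/def2-SVP in the gas phase is 11.6 kcal/mol higher than counted from the separated molecules. The depth of the complex is no sharp number here: in a double-zeta basis close partners borrow each other's basis functions, and that lowers both the complex and the transition state by a few kcal/mol against the separated molecules.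

Now keep the geometries and swap the level. The barrier in electronic energy above the separated molecules in the gas phase, always with the saddle point and the minima on both sides as optimised at B3LYP-D3(BJ)/def2-SVP, comes to 18.9 kcal/mol at B3LYP-D3(BJ)/def2-SVP, 30.6 kcal/mol at M06-2X/6-311+G(d,p), 18.2 kcal/mol at PBE0-D3(BJ)/def2-SVP, 23.3 kcal/mol at ωB97X-D/def2-SVP and 30.2 kcal/mol at ωB97M-V/def2-TZVP. Three shifts go beside that line in my notes. For the first, set against B3LYP-D3(BJ)/def2-SVP, PBE0-D3(BJ)/def2-SVP//B3LYP-D3(BJ)/def2-SVP moves the barrier, counted from the separated molecules, by 0.7 kcal/mol: the two values count as about the same; both barriers are in electronic energy in the gas phase. For the second, set against B3LYP-D3(BJ)/def2-SVP, ωB97X-D/def2-SVP//B3LYP-D3(BJ)/def2-SVP raises the barrier, counted from the separated molecules, by 4.4 kcal/mol; both barriers are in electronic energy in the gas phase. For the third, set against B3LYP-D3(BJ)/def2-SVP, M06-2X/6-311+G(d,p)//B3LYP-D3(BJ)/def2-SVP raises the barrier, counted from the separated molecules, by 11.7 kcal/mol; both barriers are in electronic energy in the gas phase.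

Where does the step lead? The step has a 3.2 kcal/mol reaction energy at ωB97M-V/def2-TZVP//B3LYP-D3(BJ)/def2-SVP in the gas phase, in electronic energy, between the minima at the two ends of the path. The transfer has a 3.3 kcal/mol reaction energy at B3LYP-D3(BJ)/def2-SVP in the gas phase, in electronic energy, between the minima at the two ends of the path.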